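`C[N+:5](C)(C)[N-:2][C:7](=[O:8])[C:4]1(C(=O)C(F)(F)F)CC1`

N5 carries three methyl groups and a formal positive charge, and it is bonded to N2, which carries a formal negative charge, in the reaction `C[N+:5](C)(C)[N-:2][C:7](=[O:8])[C:4]1(C(=O)C(F)(F)F)CC1>>C[N:5](C)C.O=C(C(F)(F)F)[C:4]1([N:2]=[C:7]=[O:8])CC1`. As drawn, from left to right, this step is a Curtius-type rearrangement of an N-acyl aminimide, the carbon group passing from the acyl carbon to nitrogen as the tertiary amine leaves. In the reactant, N2 has two neighbours: N5 and the acyl carbon C7. C7 is doubly bonded to O8, and its remaining bond goes to C4. C4 is a quaternary carbon and a member of a three-membered carbocycle, whose other two members are methylene groups. Its fourth substituent is a trifluoroacetyl group, a ketone carbonyl bearing a trifluoromethyl group. The acyl carbon C7 and this ketone carbonyl carbon are therefore both attached directly to C4. Two bonds break in this step. Breaking N2-N5 releases N5 as neutral trimethylamine, the smaller of the two products, with its three methyl groups and a free valence pair on nitrogen. Breaking C4-C7 separates the acyl carbon from the ring carbon. One new bond, C4-N2, forms, and this gives the ring carbon a nitrogen substituent. The C7-N2 bond rises to a double bond, and C7 then stands between N2 and O8 as the carbon of an isocyanate group on C4. Formal charge is zero on both nitrogen atoms in the products.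
B3LYP-D3(BJ)/def2-SVP, gas phase, for energies, geometries and harmonic frequencies alike; in this class one molecule passes through the saddle point, and both barriers count from the reactant at its lowest located minimum. A barrier with zero-point energy is the electronic barrier plus the change in the energy that vibrations retain at absolute zero. This step's barrier: 39.3 kcal/mol in electronic energy, 35.3 kcal/mol with zero-point energy; the correction is -4.0 kcal/mol. Four in five corrections among 33 counted steps of this class fall between -4.2 kcal/mol and -3.9 kcal/mol; the median is -4.0 kcal/mol; the step told here lies inside that range. The class's lesson for a further step: electronic barrier less 4.0 kcal/mol for the barrier with zero-point energy; a margin of 0.2 kcal/mol covered at least four in five counted steps. For this step the median correction gives 35.3 kcal/mol, the computed barrier 35.3 kcal/mol: a gap of 0.0 kcal/mol, inside the margin.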